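`C[CH:8]=[C:3]=O.FC(F)(F)[CH:7]=[O:4]`

Take the two aldehydes in front of you. Each has a hydrogen and one further group on its carbonyl carbon C7: a trifluoromethyl group in `[O:4]=[CH:7]C(F)(F)F`, a tert-butyl group in `CC(C)(C)[CH:7]=[O:4]`. The partner is the same ketene, `C[CH:8]=[C:3]=O`, with a methyl group on C8 and with C3 between C8 and an oxygen. What must happen? C8-C7 forms and C3-O4 forms. Each product holds a four-membered ring. Where is the change, then? The varied group sits directly on C7, an atom that takes a new bond.

What would you predict from the drawings alone? The forecaster reasoned that the trifluoromethyl group would draw electron density away from C7 and make it a far better electrophile for C8. It expected the tert-butyl group to make C7 a poorer electrophile and to obstruct the approach of the ketene. The forecaster judged that O4 would attack C3 easily in both members. The forecaster expected the trifluoromethyl member to have the lower barrier, and it guessed a size for the gap.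

What follows is electronic energy at ωB97M-V/def2-TZVP on geometries from B3LYP-D3(BJ)/def2-SVP in the gas phase wherever nothing else is named, with each barrier counted from the separated molecules. Now the two barriers. The blind forecast that the trifluoromethyl member would have the lower barrier holds: the barrier in electronic energy above the separated molecules at ωB97M-V/def2-TZVP//B3LYP-D3(BJ)/def2-SVP in the gas phase for the trifluoromethyl member, 17.7 kcal/mol, is lower than that for the tert-butyl member, 24.3 kcal/mol. Next, the gap itself. The blind forecast of 6.0 kcal/mol for the gap by which the trifluoromethyl member would lie below the other, both barriers taken in electronic energy above the separated molecules at ωB97M-V/def2-TZVP//B3LYP-D3(BJ)/def2-SVP in the gas phase, came out 0.6 kcal/mol too small, which counts as a hit. With the group on C7 swapped, the barrier in electronic energy above the separated molecules at ωB97M-V/def2-TZVP//B3LYP-D3(BJ)/def2-SVP in the gas phase of the trifluoromethyl member lies 6.6 kcal/mol below that of the tert-butyl member. And where does each reaction end? The reaction energy in electronic energy between the separate, relaxed molecules of the two sides at ωB97M-V/def2-TZVP//B3LYP-D3(BJ)/def2-SVP in the gas phase for the tert-butyl member, -31.3 kcal/mol, is higher than that for the trifluoromethyl member, -40.0 kcal/mol.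

What do the two transition states look like? By bond order is meant the Wiberg bond order in the IAO basis, by charge the IAO charge, at B3LYP-D3(BJ)/def2-SVP. The transition state is early in both members. The varied group sits on C7. The bond to ask about next is C8-C7. How far has it come? The share of its change in bond order that C8-C7 has made at the transition state of the tert-butyl member, 31%, is smaller than that at the transition state of the trifluoromethyl member, 44%. And C3-O4, the other new bond? The share of its change in bond order that C3-O4 has made at the transition state of the tert-butyl member, 38%, is larger than that at the transition state of the trifluoromethyl member, 20%. Now look inside one member. At the transition state of the trifluoromethyl member, C3-O4 is less advanced than C8-C7.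

Where do the charges sit on the two reacting atoms of the aldehyde? The charge on C7 at the transition state of the tert-butyl member, 0.25 e, is more positive than that at the transition state of the trifluoromethyl member, 0.18 e, and the charge on O4 at the transition state of the tert-butyl member, -0.43 e, is more positive than that at the transition state of the trifluoromethyl member, -0.53 e. What about C8, the carbon with the methyl group? The charge on C8 at the transition state of the trifluoromethyl member, -0.28 e, is more positive than that at the transition state of the tert-butyl member, -0.31 e. And C3, the atom that receives O4? The charge on C3 at the transition state of the trifluoromethyl member, 0.52 e, is more positive than that at the transition state of the tert-butyl member, 0.46 e. Does the charge on C3 go along with the barrier in this pair?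

In this pair the lower barrier in electronic energy above the separated molecules at ωB97M-V/def2-TZVP//B3LYP-D3(BJ)/def2-SVP in the gas phase goes with the more positive charge on C3 at the transition state.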